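`[CH:3]#[N+:4][CH2-:1].CC(C)(C)[C:5]#[CH:7]>>CC(C)(C)[C:5]1=[CH:7][CH2:1][N:4]=[CH:3]1`

`[CH:3]#[N+:4][CH2-:1].COC[C:5]#[CH:7]>>COC[C:5]1=[CH:7][CH2:1][N:4]=[CH:3]1`

Taken from left to right as drawn, each of the two reactions is a 1,3-dipolar cycloaddition of a nitrile ylide to an alkyne.

The tert-butyl member and the methoxymethyl member have the same nitrile ylide on the left-hand side, a chain of three atoms in which N4 carries the positive formal charge, the methylene end C1 the negative one, and C3 is the terminal carbon. Its partner in each case is an alkyne whose C7 carries a hydrogen. The right-hand side is one neutral molecule with a five-membered ring. Two bonds are new there: C3-C5 and C1-C7. C5-C7, a triple bond on the left-hand side, is a double bond in the ring, and the carbon-nitrogen triple bond of the ylide is likewise a double bond there. The one changed group stands on C5, an atom whose bonds change, on both sides of each reaction: tert-butyl in the tert-butyl member, methoxymethyl in the methoxymethyl member. In the methoxymethyl member, the oxygen lies further off, beyond the group's methylene carbon.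

The four numbers rest on the structures optimised at B3LYP-D3(BJ)/def2-SVP; only the level changes; the reaction energies stay electronic and in the gas phase; lower means further towards the negative; at 1.0 kcal/mol or less apart, two reaction energies are too close to call; either member's reaction energy is a difference between the separate, relaxed molecules of the two sides: right-hand side less left-hand side.

The tert-butyl member has a reaction energy of -90.4 kcal/mol at M06-2X/def2-TZVP, the methoxymethyl member one of -92.0 kcal/mol: a difference of 1.6 kcal/mol, and the methoxymethyl member lies lower.

Taken at ωB97M-V/def2-TZVP, the reaction energy is -94.7 kcal/mol in the tert-butyl member's case and -96.3 kcal/mol in the methoxymethyl member's: the methoxymethyl member is lower in reaction energy by 1.6 kcal/mol.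

The difference, the methoxymethyl member's reaction energy less the tert-butyl member's, is what a formal exchange would cost or give: the methoxymethyl member's reaction forwards together with the tert-butyl member's backwards.

The tert-butyl member's reaction energy shifts by -4.3 kcal/mol between M06-2X/def2-TZVP and ωB97M-V/def2-TZVP; the methoxymethyl member's shifts by -4.3 kcal/mol: the difference stays at -1.6 kcal/mol, the same to the tenth.

For this class the count runs over 330 pairs, which draw on 305 reactions: a pair's difference changes by a median of 0.2 kcal/mol, against 4.7 kcal/mol for a reaction energy alone, both as sizes; in eight pairs out of ten the change is 0.5 kcal/mol or less; for the 187 pairs that can be ranked at M06-2X/def2-TZVP, the ranking at ωB97M-V/def2-TZVP is the same in 174, reversed in none and too close to call in 13; this pair is one of the pairs counted for the class.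

Looking ahead to the next pair of this class, estimate the difference at ωB97M-V/def2-TZVP by the one at M06-2X/def2-TZVP; eight times out of ten the two lie within 0.5 kcal/mol; of the 187 ranked pairs the ranking survives in 174; one reaction energy alone shifts by 4.7 kcal/mol in the median, at least double the 0.2 kcal/mol of a difference; the 0.5 kcal/mol reflects how the differences scatter, not how accurate either level is.

In this pair the difference is the same to the tenth at both settings, within the rule's 0.5 kcal/mol; at M06-2X/def2-TZVP as at ωB97M-V/def2-TZVP, the lower reaction energy belongs to the methoxymethyl member.

How often such an estimate holds was counted on some computed cases of the class; for further cases it may hold less often.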